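How does this ring come apart, and how high is the barrier on the way?

Let us take it slowly and start at the reactant end of the path, with the molecule as drawn. The reaction is written like this: `COC(=O)C[C:2]1=[CH:9][C:3](=O)[C:5]1(C)C>>COC(=O)C[C:2]([CH:9]=[C:3]=O)=[C:5](C)C`.

The molecule on the left holds a four-membered ring with a carbonyl group in it. Walk round that ring by its labels. C2 carries the side chain with the ester group and is double-bonded to C9. C9 carries one hydrogen and is joined to C3. C3 is the carbonyl carbon, and it is joined to C5. C5 carries two methyl groups and is joined back to C2.

Now read the right-hand side. The ring is gone: C3-C5 breaks. C3-C9 rises to a double bond, C2-C5 rises to a double bond, and C9-C2 drops to a single bond. C3 keeps its oxygen, C5 keeps its two methyl groups, and C2 keeps its side chain, so the four carbons C5, C2, C9 and C3 now form an open chain that ends in the oxygen. The ester group stands outside all of these changes.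

The step drawn here, read from left to right, is an electrocyclic ring opening of a cyclobutenone to a vinylketene.

A word on the numbers we will use: barriers are counted from the minimum at the reactant end of the path; unless something else is named they are given in electronic energy, in the gas phase, at B3LYP-D3(BJ)/def2-SVP. Likewise, bond orders are Wiberg bond orders in the IAO basis and charges are IAO charges.

What does the path do with these bonds, and how long is C3-C5 at a point on the climb? 25% into the stretch of the path in which the bonds change, the electronic energy at B3LYP-D3(BJ)/def2-SVP in the gas phase stands at 20.6 kcal/mol above the minimum at the reactant end of the path; C3-C5 is 1.83 Å long (bond order 0.71).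

Where does the transition state lie? The transition state comes at 53% of the stretch of the path in which the bonds change, and judged by how far the bond changes have come, the transition state is central.

Do the bonds change together or one after the other? Along the path the bonds change in one stage.

And C3-C5 itself? C3-C5 reaches half of its change at 47% of the stretch of the path in which the bonds change.

How high is the barrier? The climb comes out as a barrier in electronic energy above the minimum at the reactant end of the path at B3LYP-D3(BJ)/def2-SVP in the gas phase that comes to 28.6 kcal/mol. Beside it stands a barrier in electronic energy above the minimum at the reactant end of the path at ωB97M-V/def2-TZVP//B3LYP-D3(BJ)/def2-SVP in the gas phase that comes to 32.2 kcal/mol.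

Then return to C3-C5. 76% into the stretch of the path in which the bonds change, the electronic energy at B3LYP-D3(BJ)/def2-SVP in the gas phase stands at 24.5 kcal/mol above the minimum at the reactant end of the path; C3-C5 is 2.36 Å long (bond order 0.18).

At 76% of that stretch the path is not yet at its end: the energy there lies 24.7 kcal/mol above the minimum at the product end of the path. For the whole step the calculation gives a reaction energy in electronic energy between the minima at the two ends of the path at B3LYP-D3(BJ)/def2-SVP in the gas phase that comes to -0.2 kcal/mol.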